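What could the forecaster see, and what could it not? It saw the structures, the bonds that change and the question put to it. It saw no number of the calculation. The drawing is this: `n1cnc(c2c1CN(C2)[C:2](=[O:8])[O:1][C:3](C)(C)[CH3:9])Oc1cc2ccn(C(=O)Nc3cc(on3)C3CCOCC3)c2cc1>>[C:3](=[CH2:9])(C)C.c1cc(cc2c1n(C(=O)Nc1noc(C3CCOCC3)c1)cc2)Oc1c2c(ncn1)CN([C:2](=[O:1])[OH:8])C2`. The reaction is a loss of isobutene from a tert-butyl carbamate.

What can anyone read off that drawing? C3 bears C9 and two further methyl groups, O1 joins C3 to C2, and C2 carries O8 and a ring nitrogen. Two bonds break, C3-O1 and C9-H9, and O8-H9 forms. Between the two sides O1-C2 becomes a double bond, C2-O8 becomes single and C3-C9 rises to a double bond.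

From this much the forecaster built its case. The forecaster pictured a strongly polarised transition state, with C3 carrying much of a positive charge. It reasoned that the gas phase would offer nothing to stabilise that charge separation. The forecaster reasoned from simple tertiary alkyl esters toward the barrier, and it expected a carbamate to lie slightly below them. For the hydrogen, the forecaster thought the methyl carbon a poor acid until the cation had formed, and it judged the anionic oxygen a strong base. The forecaster concluded that H9 should sit near the midpoint of its transfer, with C9-H9 and O8-H9 both clearly stretched relative to normal bonds.

What has to be known now? The height of the barrier comes before anything else, and that needs an energy. Both geometries and energies were produced by OrbMol v2 (a neural network potential). The potential imitates ωB97M-V with def2-TZVPD. A small network taught on similar steps at the potential's target DFT level corrected each electronic energy. For all that comes next, the zero is the minimum on the reactant side, with gas-phase electronic energy. The computation finds a 42.0 kcal/mol barrier. The blind forecast of 38.0 kcal/mol for the barrier came out 4.0 kcal/mol too low. The barrier is that of one starting conformer.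

And what of the two sides of the step? Next comes an energy of reaction of 10.3 kcal/mol, between the path's two minima, with the products together as one complex.

Then the bonds themselves. The bond orders are of Wiberg's kind, taken from GFN2-xTB. Take first the carbon-oxygen bond that breaks, where two lengths are needed to judge the stretch: the optimised structures have C3-O1 measuring 1.46 Å at the path's start and a C3-O1 distance of 2.14 Å at the saddle point. Its bonding there amounts to a bond order of 0.23 for C3-O1. What about the bonds around C2 and the forming alkene? The saddle point shows a bond order of 1.34 for C2-O8, a bond order of 1.40 for O1-C2 and a bond order of 1.36 for C3-C9.

That leaves H9, which needs two bonds read. The carbon side carries a bond order of 0.52 for C9-H9. Which distances go with it? The calculation returns a C9-H9 separation of 1.09 Å at the path's start and a C9-H9 distance of 1.27 Å at the saddle point. The forecast of 1.30 Å for C9-H9 proved 0.03 Å too long.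

And on the oxygen side? Here the bonding comes to a bond order of 0.30 for O8-H9. For the scale of that bond, the computed structures give O8-H9 of length 0.98 Å at the product end of the path and an O8-H9 distance of 1.38 Å at the saddle point. The guess of 1.31 Å for O8-H9 came out 0.07 Å too short. Electronic energies hold no zero-point energy, while a hydrogen moves in this step.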